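`C[SiH:6](C)[O:4]/[CH:3]=[CH:1]\[CH:7]=[N:2]\C1OCCO1`

Silicon here carries two methyl groups and one hydrogen, and its fourth bond goes to O4. Next to O4 stands C3, which bears one hydrogen and is doubly bonded to C1. C1 is singly bonded to C7, and C7 is doubly bonded to N2. The chain O4, C3, C1, C7, N2 has five atoms, with an oxygen at one end and a nitrogen at the other. Across C1-C3, O4 and C7 stand on the same side; across N2-C7, C1 and the ring carbon stand on opposite sides. N2 carries one further substituent, attached through a ring carbon. That ring is a saturated five-membered dioxolane with two oxygen atoms, and the attached carbon lies between them and bears one hydrogen.

The reaction as drawn is `C[SiH:6](C)[O:4]/[CH:3]=[CH:1]\[CH:7]=[N:2]\C1OCCO1>>C[SiH:6](C)[N:2](C1OCCO1)/[CH:7]=[CH:1]\[CH:3]=[O:4]`. Read from left to right, Si6 leaves O4 and arrives on N2. The hydrogen and both methyl groups stay on Si6, and the dioxolane ring stays on N2. O4 keeps C3 as its one remaining partner, so C3-O4 rises to a double bond and that end of the chain becomes an aldehyde. N2 now has three partners, Si6, C7 and the ring carbon, so N2-C7 drops to a single bond. In the middle of the chain, C7-C1 rises to a double bond and C1-C3 drops to a single bond. Both species are neutral as drawn, and they are isomers. Silicon is the one heavy atom that changes its neighbour.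

Energies are electronic, at B3LYP-D3(BJ)/def2-SVP; the barrier is counted from the minimum at the reactant end of the path; each number in a solvent rests on single points at the gas-phase geometries and is set against the gas phase; 0.5 kcal/mol or less counts as about the same. For this passage of Si6 from O4 to N2 the calculation finds a barrier of 5.1 kcal/mol in the gas phase. In acetonitrile the conductor-like model lowers the barrier by 1.2 kcal/mol and SMD lowers it by 1.3 kcal/mol. At one end of the path Si6 is bound to O4, at the other to N2. In toluene the conductor-like model lowers the barrier by 0.7 kcal/mol and SMD lowers it by 0.5 kcal/mol: the second counts as about the same as in the gas phase. Acetonitrile and toluene leave the barrier about where the other does, 0.5 kcal/mol apart, both in the conductor-like model. Charges are IAO charges. The labelled atoms are, as drawn, Si6, O4, N2 and the chain carbons C3, C1 and C7, and at them N2-Si6 forms, O4-Si6 breaks, C7-C1 and C3-O4 each rise to a double bond, and N2-C7 and C1-C3 each drop to a single bond. At the transition state the labelled atoms bear about as much charge, signs aside, as at the reactant end of the path. In every 100 steps computed alike whose labelled atoms bear about as much charge, signs aside, at the transition state, acetonitrile in the conductor-like model lowers the barrier in 48, raises it in 17 and leaves it about the same in 35: this step belongs to the 48 with the lower barrier; in SMD acetonitrile lowers this step's barrier.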